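Let us begin at the reactant end of the path, with the open chain on the left of this reaction: `C/[N:1]=[CH:2]/[N-:4][N+:3]#[C:9]c1cccc(C(F)(F)F)c1>>C[n:1]1[cH:2][n:4][n:3][c:9]1-c1cccc(C(F)(F)F)c1`. As drawn, from left to right, this step is a ring closure of an N-imidoyl nitrile imine to a 4H-1,2,4-triazole.

Take the left side with me, atom by atom. N1 bears the methyl group and is double-bonded to C2. C2 carries one hydrogen and is joined to N4, which has the formal negative charge. N4 is bonded to N3, which has the formal positive charge, and N3 is triple-bonded to C9. C9 bears the aryl ring, and you find the trifluoromethyl group at the meta position of that ring. Now follow the chain from one end to the other: N1, C2, N4, N3, C9. At this end of the path, N1 and C9 are the two ends of that chain, and no bond joins them.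

Now look at the right side. The molecule there holds a five-membered ring of three nitrogens and two carbons, and you can see that both formal charges are gone. The new bond is C9-N1, and it closes the ring. C2-N1 drops to a single bond as drawn. N4-C2 rises to a double bond as drawn. C9-N3 is drawn triple in the chain and drops to a double bond in the ring. The aryl ring and the methyl group take no part in these changes as drawn.

You need two conventions for what comes next. The level is B3LYP-D3(BJ)/def2-SVP in the gas phase, the energies are given in electronic energy and a barrier is counted from the minimum at the reactant end of the path, unless something else is named. Also, the bond orders are of Wiberg's kind, in the IAO basis.

Where does the transition state lie? The transition state is reached at 17% of the stretch of the path in which the bonds change. Now take C9-N1 at that point. 17% of the way along the stretch of the path in which the bonds change, the electronic energy at B3LYP-D3(BJ)/def2-SVP in the gas phase lies 5.6 kcal/mol above the minimum at the reactant end of the path; C9-N1 measures 2.46 Å (bond order 0.19).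

How high is the barrier? The calculation gives a barrier of 5.6 kcal/mol in electronic energy above the minimum at the reactant end of the path at B3LYP-D3(BJ)/def2-SVP in the gas phase. Beside it stands a barrier of 4.4 kcal/mol in electronic energy above the minimum at the reactant end of the path at ωB97M-V/def2-TZVP//B3LYP-D3(BJ)/def2-SVP in the gas phase.

How far has the bond change come at the transition state? Judged by how far the bond change has come at the transition state, 12% (under 40% early, over 60% late), the transition state is early; the per cent of the stretch says where it lies on the way, which is another measure. The path runs in one stage.

Where on the stretch is the new bond half changed? C9-N1 is half changed at 56% of the stretch of the path in which the bonds change.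

Now stay with C9-N1 and go on along the path. 75% of the way along the stretch of the path in which the bonds change, the electronic energy at B3LYP-D3(BJ)/def2-SVP in the gas phase lies 17.8 kcal/mol below the minimum at the reactant end of the path; C9-N1 measures 1.73 Å (bond order 0.90).

The point at 75% of that stretch is not the path's end: its energy stands 35.4 kcal/mol above the minimum at the product end of the path. For this ring closure you get a reaction energy that comes to -53.2 kcal/mol in electronic energy between the minima at the two ends of the path at B3LYP-D3(BJ)/def2-SVP in the gas phase. This step's reaction energy is better taken from ωB97M-V/def2-TZVP, which on the same geometries gives -61.9 kcal/mol.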